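What has to be made, and what has to go? The reaction as drawn is `O=c1o[cH:6][cH:3][cH:2][cH:1]1.C/[CH:9]=[CH:4]\Cl>>C[C@H:9]1[C@@H:6]2OC(=O)[C@@H:1]([CH:2]=[CH:3]2)[C@H:4]1Cl`. Two new bonds have to appear, C1-C4 and C6-C9, and they join the ring carbons C1 and C6 of the pyrone to the alkene carbons C4 and C9. C4 carries the chlorine and C9 the methyl group. No bond breaks as drawn. C1-C2 drops to a single bond, C3-C6 drops to a single bond, C2-C3 rises to a double bond, and C4-C9 drops to a single bond. The ring oxygen and the carbonyl carbon stay in place and bridge C6 and C1 in the product.

As drawn, from left to right, this step is a Diels-Alder reaction of a 2-pyrone with an alkene.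

A sceptic wants two things known here: what it costs to reach the saddle point, and how much of that number belongs to the level. The saddle point and the minima on both sides were optimised at B3LYP-D3(BJ)/def2-SVP, and each other level is a single point on those geometries. For the energies here, unless something else is named, barriers are counted from the separated molecules and given in electronic energy, in the gas phase, at B3LYP-D3(BJ)/def2-SVP. What does each other level do to the barrier?

Two levels share the basis set of the optimisation. With the one, in electronic energy in the gas phase, the change from B3LYP-D3(BJ)/def2-SVP to PBE0-D3(BJ)/def2-SVP//B3LYP-D3(BJ)/def2-SVP lowers the barrier, counted from the separated molecules, by 2.7 kcal/mol. With the other, in electronic energy in the gas phase, the change from B3LYP-D3(BJ)/def2-SVP to ωB97X-D/def2-SVP//B3LYP-D3(BJ)/def2-SVP raises the barrier, counted from the separated molecules, by 3.5 kcal/mol. Next stands one functional on two basis sets. For the first pairing, in electronic energy in the gas phase, the change from B3LYP-D3(BJ)/def2-SVP to M06-2X/6-311+G(d,p)//B3LYP-D3(BJ)/def2-SVP raises the barrier, counted from the separated molecules, by 1.3 kcal/mol. For the second, in electronic energy in the gas phase, the change from B3LYP-D3(BJ)/def2-SVP to M06-2X/def2-TZVP//B3LYP-D3(BJ)/def2-SVP raises the barrier, counted from the separated molecules, by 4.1 kcal/mol. One level remains, and with it in electronic energy in the gas phase, the change from B3LYP-D3(BJ)/def2-SVP to ωB97M-V/def2-TZVP//B3LYP-D3(BJ)/def2-SVP raises the barrier, counted from the separated molecules, by 4.3 kcal/mol.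

Those are differences, so what are the barriers themselves? The geometry's own level gives a barrier that comes to 18.4 kcal/mol in electronic energy above the separated molecules at B3LYP-D3(BJ)/def2-SVP in the gas phase. In the same order, the calculation opens with a barrier that comes to 15.7 kcal/mol in electronic energy above the separated molecules at PBE0-D3(BJ)/def2-SVP//B3LYP-D3(BJ)/def2-SVP in the gas phase. Next stands a barrier that comes to 21.9 kcal/mol in electronic energy above the separated molecules at ωB97X-D/def2-SVP//B3LYP-D3(BJ)/def2-SVP in the gas phase. Then comes a barrier that comes to 19.7 kcal/mol in electronic energy above the separated molecules at M06-2X/6-311+G(d,p)//B3LYP-D3(BJ)/def2-SVP in the gas phase. After it stands a barrier that comes to 22.5 kcal/mol in electronic energy above the separated molecules at M06-2X/def2-TZVP//B3LYP-D3(BJ)/def2-SVP in the gas phase. The series closes with a barrier that comes to 22.7 kcal/mol in electronic energy above the separated molecules at ωB97M-V/def2-TZVP//B3LYP-D3(BJ)/def2-SVP in the gas phase.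

And what of the whole reaction, from the two molecules to the bicyclic product? The geometry's own level gives a reaction energy that comes to -24.0 kcal/mol in electronic energy between the separate, relaxed molecules of the two sides at B3LYP-D3(BJ)/def2-SVP in the gas phase. The same order of levels opens with a reaction energy that comes to -33.6 kcal/mol in electronic energy between the separate, relaxed molecules of the two sides at PBE0-D3(BJ)/def2-SVP//B3LYP-D3(BJ)/def2-SVP in the gas phase. Next stands a reaction energy that comes to -30.9 kcal/mol in electronic energy between the separate, relaxed molecules of the two sides at ωB97X-D/def2-SVP//B3LYP-D3(BJ)/def2-SVP in the gas phase. Then comes a reaction energy that comes to -28.9 kcal/mol in electronic energy between the separate, relaxed molecules of the two sides at M06-2X/6-311+G(d,p)//B3LYP-D3(BJ)/def2-SVP in the gas phase. After it stands a reaction energy that comes to -25.0 kcal/mol in electronic energy between the separate, relaxed molecules of the two sides at M06-2X/def2-TZVP//B3LYP-D3(BJ)/def2-SVP in the gas phase. The series closes with a reaction energy that comes to -28.8 kcal/mol in electronic energy between the separate, relaxed molecules of the two sides at ωB97M-V/def2-TZVP//B3LYP-D3(BJ)/def2-SVP in the gas phase.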